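`C[C:9]#[N+:3][CH2-:5].CC(C)(C)[C:8]#[CH:2]>>CC(C)(C)[C:8]1=[CH:2][CH2:5][N:3]=[C:9]1C`

`C[C:9]#[N+:3][CH2-:5].CCO[C:8]#[CH:2]>>CCO[C:8]1=[CH:2][CH2:5][N:3]=[C:9]1C`

One class holds both reactions shown: taken from left to right as drawn, either one is a 1,3-dipolar cycloaddition of a nitrile ylide to an alkyne.

The single change between the two structures is the group on C8: the tert-butyl member carries a tert-butyl group there, the ethoxy member an ethoxy group, bound to C8 through its oxygen. On the left-hand side of each reaction stand two separate molecules. One is the same nitrile ylide in both members, a chain of C5, N3 and C9 with a methylene end at C5, a positive formal charge on N3, a negative one on C5 and a triple bond from N3 to C9. The other is a terminal alkyne, whose triple bond C8-C2 joins the substituted carbon C8 to C2, which bears hydrogen. On the right-hand side of each reaction stands one molecule, a five-membered ring of C8, C2, C5, N3 and C9 with no formal charges. It has two bonds that the left-hand side lacks: C9-C8 forms, and C5-C2 forms. No bond is broken as drawn. The alkyne's C8-C2 is a double bond in the ring, and the nitrogen-carbon triple bond of the ylide is a double bond there as well. On both sides the changed group sits directly on C8, an atom whose bonds change: on the left on an alkyne carbon, on the right on a ring carbon.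

Neither the kind of energy nor the medium changes: each number is an electronic reaction energy in the gas phase; for both members the reaction energy is taken between the separate, relaxed molecules of the two sides, right-hand side less left-hand side; lower means more negative or less positive, and a lower member is named only where the two differ by more than 1.0 kcal/mol; the structures of reactants and products were optimised once, at B3LYP-D3(BJ)/def2-SVP, and both levels use them.

At B3LYP/def2-SVP, -82.7 kcal/mol is computed as the reaction energy of the tert-butyl member, -97.5 kcal/mol as that of the ethoxy member; the difference comes to 14.8 kcal/mol, and the lower value belongs to the ethoxy member.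

The reaction energies at B3LYP-D3(BJ)/def2-SVP are -91.0 kcal/mol (the tert-butyl member) and -102.9 kcal/mol (the ethoxy member): the ethoxy member is lower in reaction energy by 11.9 kcal/mol.

The difference, the ethoxy member's reaction energy less the tert-butyl member's, is what a formal exchange would cost or give: the ethoxy member's reaction forwards together with the tert-butyl member's backwards.

The step from B3LYP/def2-SVP to B3LYP-D3(BJ)/def2-SVP changes the reaction energy of the tert-butyl member by -8.3 kcal/mol and that of the ethoxy member by -5.4 kcal/mol; that takes the difference from -14.8 kcal/mol to -11.9 kcal/mol: a change of 2.9 kcal/mol.

For 330 counted pairs from 305 reactions of the class, signs aside, the median is 7.0 kcal/mol for a reaction energy's shift and 0.7 kcal/mol for a difference's change, and 1.4 kcal/mol bounds the change in eight pairs out of ten; for the 218 pairs that can be ranked at B3LYP/def2-SVP, the ranking at B3LYP-D3(BJ)/def2-SVP is the same in 161, reversed in 1 and too close to call in 56; this pair was itself counted for the class.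

On a further pair from this class, take the difference as it stands at B3LYP/def2-SVP and use that value at B3LYP-D3(BJ)/def2-SVP: eight pairs out of ten stay within 1.4 kcal/mol; the lower member stays the lower in 161 of 218 pairs that can be ranked; a difference changes by 0.7 kcal/mol in the median, a reaction energy on its own shifts by 7.0 kcal/mol: at least twice as much; the counts compare one setting with the other and give no verdict on either level.

This pair: a change of 2.9 kcal/mol in the difference, outside the 1.4 kcal/mol that covers eight pairs in ten; the ethoxy member stays the lower member, at B3LYP/def2-SVP and at B3LYP-D3(BJ)/def2-SVP.

How often such an estimate holds was counted on some computed cases of the class; for further cases it may hold less often.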